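`O=[c:5]1[o:1][n:9][c:4](-[c:8]2ccc(-c3ccc(Cl)cc3)o2)[o:2]1`

C4 bears a furan ring through C8, and that furan carries a chlorophenyl group. C4 also stands between N9 and O2 in a five-membered ring, where N9 is bonded to O1 and C5 bears a carbonyl oxygen between O1 and O2. The reaction is written `O=[c:5]1[o:1][n:9][c:4](-[c:8]2ccc(-c3ccc(Cl)cc3)o2)[o:2]1>>O=[C:5]=[O:1].Clc1ccc(-c2cc[c:8]([N:9]=[C:4]=[O:2])o2)cc1`. The step drawn here, read from left to right, is a loss of carbon dioxide from a dioxazolone to an isocyanate (the Lossen type). As drawn, C8-N9 forms, while C8-C4, N9-O1 and C5-O2 break. C4-O2 rises to a double bond in the isocyanate, and O1-C5 rises to a double bond in carbon dioxide.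

From the structures one would expect cleavage of N9-O1 to set the height of the barrier. The forecaster reasoned that this bond would have to stretch substantially before the migrating furan ring could engage N9. The forecaster thought that the furan ring would ease the shift, because its pi system could stabilise the partial positive charge developing at C8. The forecaster expected the step to release energy, because a weak-bonded ring would be exchanged for carbon dioxide and a conjugated isocyanate.

For the energies that follow, here the level is ωB97M-V/def2-TZVP//B3LYP-D3(BJ)/def2-SVP in the gas phase, energies are told in electronic energy and a barrier is measured from the reactant at its lowest located minimum, save where something else is named. The calculation gives a barrier of 43.6 kcal/mol at ωB97M-V/def2-TZVP//B3LYP-D3(BJ)/def2-SVP in the gas phase, in electronic energy, above the reactant at its lowest located minimum. The blind forecast of 33.0 kcal/mol for the barrier in electronic energy above the reactant at its lowest located minimum at ωB97M-V/def2-TZVP//B3LYP-D3(BJ)/def2-SVP in the gas phase was 10.6 kcal/mol too low. The count can also start elsewhere on the path: the same saddle point carries a barrier of 42.9 kcal/mol at ωB97M-V/def2-TZVP//B3LYP-D3(BJ)/def2-SVP in the gas phase, in electronic energy, above the minimum at the reactant end of the path.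

The level of theory is the next thing to vary. Keeping the structures of the saddle point and of the minima on both sides as B3LYP-D3(BJ)/def2-SVP gave them, the barrier in electronic energy above the reactant at its lowest located minimum in the gas phase is 39.6 kcal/mol at B3LYP-D3(BJ)/def2-SVP, 45.6 kcal/mol at M06-2X/6-311+G(d,p), 41.6 kcal/mol at ωB97X-D/6-311+G(d,p), 47.5 kcal/mol at ωB97X-D/def2-SVP and 43.6 kcal/mol at ωB97M-V/def2-TZVP. Each of these can also be set against the level that supplied the geometries. With B3LYP-D3(BJ)/def2-SVP as the reference, M06-2X/6-311+G(d,p)//B3LYP-D3(BJ)/def2-SVP gives a barrier, counted from the reactant at its lowest located minimum, that is 6.0 kcal/mol higher, in electronic energy in the gas phase. With B3LYP-D3(BJ)/def2-SVP as the reference, ωB97X-D/6-311+G(d,p)//B3LYP-D3(BJ)/def2-SVP gives a barrier, counted from the reactant at its lowest located minimum, that is 2.0 kcal/mol higher, in electronic energy in the gas phase. For the third comparison, with B3LYP-D3(BJ)/def2-SVP as the reference, ωB97X-D/def2-SVP//B3LYP-D3(BJ)/def2-SVP gives a barrier, counted from the reactant at its lowest located minimum, that is 7.9 kcal/mol higher, in electronic energy in the gas phase.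

The path ends in a -43.2 kcal/mol reaction energy at ωB97M-V/def2-TZVP//B3LYP-D3(BJ)/def2-SVP in the gas phase, in electronic energy, between the minima at the two ends of the path. The same path has a -47.8 kcal/mol reaction energy at B3LYP-D3(BJ)/def2-SVP in the gas phase, in electronic energy, between the minima at the two ends of the path. The two sides show a -39.9 kcal/mol reaction energy at ωB97M-V/def2-TZVP//B3LYP-D3(BJ)/def2-SVP in the gas phase, in electronic energy, between the separate, relaxed molecules of the two sides. The blind forecast of -58.0 kcal/mol for the reaction energy in electronic energy between the separate, relaxed molecules of the two sides at ωB97M-V/def2-TZVP//B3LYP-D3(BJ)/def2-SVP in the gas phase was 18.1 kcal/mol too low.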